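`Br[c:5]1[cH:7][cH:4]o[cH:8]1.FC[CH:6]=[O:1]`

Bromine sits on C5 of `Br[c:5]1[cH:7][cH:4]o[cH:8]1`, and C5 is flanked by C8 and C7. The ring carbons that take up new bonds are C4 and C8, each joined to the ring oxygen. C8 stands directly next to the bromine-bearing carbon, while C4 is separated from it by C7. In the partner, `FC[CH:6]=[O:1]`, the carbonyl carbon C6 carries the fluoromethyl group and is double-bonded to O1.

The fork lies in how the two ends of that carbonyl group are matched to C4 and C8. The para pair runs as in its endo member, `Br[c:5]1[cH:7][cH:4]o[cH:8]1.FC[CH:6]=[O:1]>>FC[C@H:6]1[C@@H:4]2O[C@@H:8]([C:5](Br)=[CH:7]2)[O:1]1`. There C4-C6 forms and C8-O1 forms. The meta pair runs as in its exo member, `Br[c:5]1[cH:7][cH:4]o[cH:8]1.FC[CH:6]=[O:1]>>FC[C@@H:6]1[C@@H:8]2O[C@@H:4]([CH:7]=[C:5]2Br)[O:1]1`. There C8-C6 forms and C4-O1 forms. In each pair the same two bonds form, and the members go by the names endo and exo. On every path C6-O1 drops to a single bond, C4-C7 drops to a single bond, C5-C8 drops to a single bond, and C7-C5 rises to a double bond. At each saddle point the reacting atoms form a ring of six atoms.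

Does the matching of C6 to C4 or C8 separate the paths? Does the name endo or exo separate them? How high is each barrier, and how far has each new bond come?

By bond order is meant the Wiberg bond order in the IAO basis, by charge the IAO charge, at B3LYP-D3(BJ)/def2-SVP. The transition state is central in all four paths. Unless the sentence names something else, read every energy as electronic energy at ωB97M-V/def2-TZVP on geometries from B3LYP-D3(BJ)/def2-SVP in the gas phase and every barrier as measured from the separated molecules.

Begin with the para pair. The calculation finds lengths of 1.88 Å for C4-C6 and 2.00 Å for C8-O1 at the transition state of the endo para path. This path has a barrier of 21.2 kcal/mol in electronic energy above the separated molecules at ωB97M-V/def2-TZVP//B3LYP-D3(BJ)/def2-SVP in the gas phase on the endo para path. Its exo partner shows lengths of 1.88 Å for C4-C6 and 2.02 Å for C8-O1 at the transition state of the exo para path. Which of the two new bonds has come further there? At the transition state of the exo para path, C8-O1 is less advanced than C4-C6. This path has a barrier of 21.4 kcal/mol in electronic energy above the separated molecules at ωB97M-V/def2-TZVP//B3LYP-D3(BJ)/def2-SVP in the gas phase on the exo para path.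

Now the meta pair, where C6 meets the ring carbon beside the bromine-bearing one. The optimised structure has lengths of 1.83 Å for C8-C6 and 2.06 Å for C4-O1 at the transition state of the exo meta path. Of the two new bonds, C8-C6 is further along than C4-O1 at the transition state of the exo meta path. This path comes to a barrier of 19.9 kcal/mol in electronic energy above the separated molecules at ωB97M-V/def2-TZVP//B3LYP-D3(BJ)/def2-SVP in the gas phase on the exo meta path. The endo member shows lengths of 1.86 Å for C8-C6 and 2.02 Å for C4-O1 at the transition state of the endo meta path, and at the transition state of the endo meta path, C4-O1 is less advanced than C8-C6. It has a barrier of 20.3 kcal/mol in electronic energy above the separated molecules at ωB97M-V/def2-TZVP//B3LYP-D3(BJ)/def2-SVP in the gas phase on the endo meta path.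

Set the two members of the meta pair side by side: the barrier in electronic energy above the separated molecules at ωB97M-V/def2-TZVP//B3LYP-D3(BJ)/def2-SVP in the gas phase of the endo meta path and that of the exo meta path lie 0.4 kcal/mol apart, which counts as about the same. The exo meta path and the endo meta path lie too close to name a winner.

What happens across the fork? Going from the exo meta path to the endo para path raises the barrier in electronic energy above the separated molecules at ωB97M-V/def2-TZVP//B3LYP-D3(BJ)/def2-SVP in the gas phase by 1.3 kcal/mol, from 19.9 kcal/mol to 21.2 kcal/mol. In the exo series, going from the exo meta path to the exo para path raises the barrier in electronic energy above the separated molecules at ωB97M-V/def2-TZVP//B3LYP-D3(BJ)/def2-SVP in the gas phase by 1.5 kcal/mol, from 19.9 kcal/mol to 21.4 kcal/mol. A further comparison joins the two pairs: the barrier in electronic energy above the separated molecules at ωB97M-V/def2-TZVP//B3LYP-D3(BJ)/def2-SVP in the gas phase on the endo meta path, 20.3 kcal/mol, is lower than that on the exo para path, 21.4 kcal/mol. Within the para pair, the barrier in electronic energy above the separated molecules at ωB97M-V/def2-TZVP//B3LYP-D3(BJ)/def2-SVP in the gas phase on the endo para path, 21.2 kcal/mol, and that on the exo para path, 21.4 kcal/mol, are about the same. The four paths span a range of 1.5 kcal/mol between the lowest and the highest value of the barrier in electronic energy above the separated molecules at ωB97M-V/def2-TZVP//B3LYP-D3(BJ)/def2-SVP in the gas phase in the series.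

What of the products on each side of the fork? For the para pair there is a reaction energy of -2.6 kcal/mol in electronic energy between the separate, relaxed molecules of the two sides at ωB97M-V/def2-TZVP//B3LYP-D3(BJ)/def2-SVP in the gas phase on the endo para path. Next comes a reaction energy of -3.6 kcal/mol in electronic energy between the separate, relaxed molecules of the two sides at ωB97M-V/def2-TZVP//B3LYP-D3(BJ)/def2-SVP in the gas phase on the exo para path. For the meta pair the calculation arrives at a reaction energy of -3.8 kcal/mol in electronic energy between the separate, relaxed molecules of the two sides at ωB97M-V/def2-TZVP//B3LYP-D3(BJ)/def2-SVP in the gas phase on the exo meta path. Beside it stands a reaction energy of -2.7 kcal/mol in electronic energy between the separate, relaxed molecules of the two sides at ωB97M-V/def2-TZVP//B3LYP-D3(BJ)/def2-SVP in the gas phase on the endo meta path.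

Where does the charge sit at the saddle points? The ring carbon taking O1 carries 0.18 e on C8 at the transition state of the endo para path and 0.18 e on C4 at the transition state of the exo meta path. O1 itself holds -0.48 e on O1 at the transition state of the endo para path and -0.50 e on O1 at the transition state of the exo meta path.

The meta pair has a second reading. One member has a barrier of 17.2 kcal/mol in electronic energy above the separated molecules at B3LYP-D3(BJ)/def2-SVP in the gas phase on the exo meta path. The other has a barrier of 17.6 kcal/mol in electronic energy above the separated molecules at B3LYP-D3(BJ)/def2-SVP in the gas phase on the endo meta path.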